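Which bonds have to be made and broken in `O=CC[C@:6]1(F)[N:8]=[N:9]1>>O=CC[C:6]F.[N:8]#[N:9]`, and what does each molecule carry at its reacting atoms?

The step drawn here, read from left to right, is a loss of dinitrogen from a diazirine to a carbene.

C6-N8 and C6-N9 are the two bonds that break, and the drawing makes no new bond to C6. N8-N9 rises from a double bond to a triple bond. The reactant `O=CC[C:6]1(F)[N:8]=[N:9]1` is a three-membered ring of C6, N8 and N9. Each nitrogen has C6 and the other nitrogen as its sole partners. Outside the ring, C6 bears a fluorine atom and a methylene group, and that methylene group carries an aldehyde group. In the carbene `O=CC[C:6]F`, C6 has two neighbours, the fluorine atom and the methylene carbon. The other product, `[N:8]#[N:9]`, is dinitrogen, made up of N8 and N9. All species are drawn without formal charges.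

Every structure stays as optimised in the gas phase; a solvent model changes the energy alone; all barriers rest on electronic energies from B3LYP-D3(BJ)/def2-SVP; a barrier is counted from the reactant at its lowest located minimum. From a conductor-like polarizable continuum model of acetonitrile to the SMD (solvation model based on density) continuum model of acetonitrile this step's barrier goes from 35.0 kcal/mol to 35.8 kcal/mol; that makes a shift of +0.8 kcal/mol. Across the 105 steps counted in this class, the median shift of the barrier is +0.6 kcal/mol; eight of ten lie between +0.1 kcal/mol and +1.0 kcal/mol; this step belongs to those counted and lies within that span. Turning to a further step of this class, add 0.6 kcal/mol to the value in the conductor-like model of acetonitrile, and the result estimates that step's barrier in the SMD model of acetonitrile, in most cases within 0.5 kcal/mol (so far does the span reach from its median); the margin tells how well the one model's barrier can stand in for the other's, nothing on either model's accuracy; with 0.5 kcal/mol of margin on 0.6 kcal/mol, eight cases of ten share the sign of the shift, while its size runs from +0.1 kcal/mol to +1.0 kcal/mol. Taking this step as the case, 35.0 kcal/mol plus 0.6 kcal/mol is 35.6 kcal/mol; computed in the SMD model of acetonitrile, the barrier is 35.8 kcal/mol; the two lie 0.2 kcal/mol apart, inside the margin; had nothing been added, 0.8 kcal/mol would lie between the two.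

How often such an estimate holds was counted on some computed cases of the class; for further cases it may hold less often.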